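Start with the groups on the reacting atoms in `C[C:4]#[N+:5][N-:8]/[C:7](C)=[N:2]/c1ccccc1>>C[c:4]1[n:5][n:8][c:7](C)[n:2]1-c1ccccc1`: C4 carries a methyl group, C7 carries a second methyl group, and N2 carries a phenyl group. The step drawn here, read from left to right, is a ring closure of an N-imidoyl nitrile imine to a 4H-1,2,4-triazole. What is the reactant, then? In `C[C:4]#[N+:5][N-:8]/[C:7](C)=[N:2]/c1ccccc1` you have an open chain, with C4 triple-bonded to N5, N5 bonded to N8, N8 bonded to C7, and C7 double-bonded to N2. The chain carries two formal charges, plus on N5 and minus on N8. What is the product? In `C[c:4]1[n:5][n:8][c:7](C)[n:2]1-c1ccccc1` you have a five-membered ring of C4, N5, N8, C7 and N2, with no formal charge on any atom. Which bond is new? C4-N2 forms, and it joins the two ends of the chain. What happens to the bonds along the chain? Write the product with localised double bonds and you find C4-N5 as a double bond, where the reactant has a triple bond. N8-C7 rises to a double bond. C7-N2 drops to a single bond. In the product, N2 has three neighbours: C4, C7 and the phenyl group. As its zero a barrier has the reactant at its lowest located minimum; the barriers told here are electronic energies, all at B3LYP-D3(BJ)/def2-SVP; the structures are the gas-phase ones throughout, and a solvent model is laid on them in single-point calculations. From the gas phase to a conductor-like polarizable continuum model of acetonitrile this step's barrier goes from 5.0 kcal/mol to 6.0 kcal/mol; the shift with the change of medium is +1.0 kcal/mol. Among the steps counted for the class, 44 in all, a median shift of +0.9 kcal/mol is found, and a span of +0.3 kcal/mol to +1.4 kcal/mol for eight of ten; this step is one of the counted; it lies within that span. Where a further step of this class comes in, its barrier in the gas phase plus 0.9 kcal/mol stands for the one in the conductor-like model of acetonitrile; the margin on that is 0.6 kcal/mol, the span's greatest distance from the median; the margin is as wide as the shift scatters in the class and says nothing of a model's accuracy; with 0.6 kcal/mol of margin on 0.9 kcal/mol, eight cases of ten share the sign of the shift, while its size runs from +0.3 kcal/mol to +1.4 kcal/mol. This step's barrier by the rule is 5.0 kcal/mol plus 0.9 kcal/mol, which is 5.9 kcal/mol, and the calculation in the conductor-like model of acetonitrile has 6.0 kcal/mol; the gap, 0.1 kcal/mol, lies inside the margin; with nothing added the gap would be 1.0 kcal/mol.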